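Two groups sit on the benzene ring of the molecule drawn in `C[Si](C)(C)Oc1ccc[c:2]([N+:1]#[C-:6])c1>>C[Si](C)(C)Oc1ccc[c:2]([C:6]#[N:1])c1`: an isocyanide group and a trimethylsilyloxy group. As drawn, from left to right, this step is a rearrangement of an isocyanide to a nitrile. The benzene ring has six carbon atoms, and these two groups occupy two of them in a meta relationship, with one hydrogen-bearing ring carbon between them. In the reactant, the ring carbon C2 is bonded to N1, and N1 is joined by a triple bond to the terminal carbon C6. N1 bears a formal positive charge and C6 a formal negative charge. C6 has no neighbour other than N1. Each of the two ring carbons flanking C2 carries a hydrogen atom, and neither of them bears a group. The oxygen of the trimethylsilyloxy group is attached to the ring on one side and, on the other, to a silicon atom that carries three methyl groups. This part of the molecule is drawn identically on both sides of the arrow. No atom enters or leaves, and no second reactant is drawn. Two bonds change between the labelled atoms: C2-N1 breaks and C2-C6 forms. The nitrogen and the terminal carbon remain joined by a triple bond as drawn on both sides. In the product, `C[Si](C)(C)Oc1ccc[c:2]([C:6]#[N:1])c1`, C2 bears C6 as a cyano carbon, N1 is the terminal atom, and neither atom carries a formal charge. Both barriers are electronic energies in the gas phase, counted from the reactant at its lowest located minimum, on geometries from B3LYP-D3(BJ)/def2-SVP. From B3LYP-D3(BJ)/def2-SVP to B3LYP-D3(BJ)/def2-TZVP this step's barrier goes from 42.1 kcal/mol to 39.3 kcal/mol: by -2.8 kcal/mol. Its class, 192 steps computed alike, has a median of -2.8 kcal/mol for that change, with eight of ten from -3.4 kcal/mol to -2.5 kcal/mol: this step lies inside that span. The barrier at B3LYP-D3(BJ)/def2-SVP with the class's median added came within 0.6 kcal/mol of the barrier at B3LYP-D3(BJ)/def2-TZVP in eight of ten or more of these steps: allow for as much on a next step of the class. Tried on this step: 39.3 kcal/mol expected, 39.3 kcal/mol found at B3LYP-D3(BJ)/def2-TZVP: off by 0.0 kcal/mol, inside the allowance.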